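A: Here is the step: `N[C:6](N)=[CH:2][CH2:8][OH:4]>>N[C:6](N)([OH:4])[CH:2]=[CH2:8]`. At first sight the forecaster thought of a hydroxyl group shifting from one end of an allylic frame to the other.

B: What can be read off the drawing alone?

A: O4 sits on C8 in the reactant and on C6 in the product. C6-O4 forms and C8-O4 breaks, while C6-C2 drops to a single bond and C8-C2 rises to a double bond. C6 carries two amino groups. The reacting atoms C6, C2, C8 and O4 form a ring of four atoms at the transition state.

B: What did the forecaster make of that ring?

A: The forecaster reasoned that a shift through such a ring should normally be very costly. It argued that the oxygen could hardly keep good overlap with both carbons at once.

B: And the two amino groups?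

A: The forecaster expected them to push electron density strongly into C6. It pictured the oxygen leaving C8 in a hydroxide-like state, with the positive charge shared over C6 and the two nitrogens. The forecaster concluded that this ion-pair character would lower the barrier without removing it, since a full carbon-oxygen bond would be largely broken and its replacement only partly made.

B: Where did it expect the saddle point to lie along the path?

A: The forecaster judged the step to be uphill, since the product would give up the conjugation of the amino lone pairs with the double bond. It concluded that the transition state should lie past the midpoint. The forming C6-O4 bond should then be shorter than the breaking C8-O4 bond.

B: Then to the calculation. What is the footing for its energies?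

A: The level is B3LYP-D3(BJ)/def2-SVP in the gas phase and the energies are given in electronic energy, unless something else is named; a barrier is counted from the minimum at the reactant end of the path.

B: How high is the climb?

A: One functional on the optimised geometries gives a barrier of 58.0 kcal/mol in electronic energy above the minimum at the reactant end of the path at M06-2X/def2-TZVP//B3LYP-D3(BJ)/def2-SVP in the gas phase. A second one gives a barrier of 54.1 kcal/mol in electronic energy above the minimum at the reactant end of the path at ωB97M-V/def2-TZVP//B3LYP-D3(BJ)/def2-SVP in the gas phase. The reference figure is a barrier of 56.9 kcal/mol in electronic energy above the minimum at the reactant end of the path at B3LYP-D3(BJ)/def2-SVP in the gas phase. The blind forecast of 33.0 kcal/mol for the barrier in electronic energy above the minimum at the reactant end of the path at B3LYP-D3(BJ)/def2-SVP in the gas phase lies 23.9 kcal/mol under the calculated value.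

B: And the two ends of the path?

A: They are separated by a reaction energy in electronic energy between the minima at the two ends of the path at B3LYP-D3(BJ)/def2-SVP in the gas phase that comes to 4.6 kcal/mol.

B: Is the saddle point a true one, and what moves in it?

A: It has a single imaginary frequency of 451i cm-1. In that motion, C8-O4 makes up 71% of the stretching of the two forming and breaking bonds in the imaginary mode.

B: Now the bond to oxygen that forms.

A: The product carries a C6-O4 distance of 1.43 Å at the product end of the path, and the saddle point has a C6-O4 distance of 2.35 Å at the transition state. The forecast of 2.00 Å for C6-O4 is 0.35 Å shorter than the calculated value.

B: And the bond that breaks?

A: The reactant carries a C8-O4 distance of 1.43 Å at the reactant end of the path, and the saddle point has a C8-O4 distance of 2.23 Å at the transition state. The forecast of 2.20 Å for C8-O4 is 0.03 Å shorter than the calculated value and counts as a hit. Set side by side, C6-O4 at the transition state, 2.35 Å, is longer than C8-O4, 2.23 Å. The forecast that the forming bond would be the shorter of the two does not hold. For what comes next, charges are IAO charges and bond orders are Wiberg bond orders in the IAO basis.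

B: How far have the bonds come at the saddle point?

A: The optimised structure has C6-O4 with a bond order of 0.20 at the transition state and C8-O4 with a bond order of 0.32. In the carbon frame it has C6-C2 with a bond order of 1.19 and C8-C2 with a bond order of 1.63. As progress, C6-O4 stands at 22% of its change in bond order, and C8-O4 stands at 67% of its change in bond order. Over both, the two forming and breaking bonds have made 45% of their change in bond order on average.

B: And the timing?

A: Along the path the bonds change in one stage, with a synchronicity of 0.49 at the transition state. The blind forecast that the transition state would be late does not hold: the saddle point is central.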